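The bonds to read off `O=[S:7]1(=O)[CH2:6][CH:8]=[CH:5][C:2](Br)=[CH:1][CH2:3]1>>O=[S:7]=O.Br/[C:2](=[CH:5]/[CH:8]=[CH2:6])[CH:1]=[CH2:3]` are C6-S7 and C3-S7, and both break. As drawn, from left to right, this step is a cheletropic loss of sulfur dioxide from a 2,7-dihydrothiepine 1,1-dioxide to a hexa-1,3,5-triene whose middle double bond is cis along the chain.

The left side is one molecule, a seven-membered ring with the atoms S7, C6, C8, C5, C2, C1 and C3 in that order. S7 carries two oxygens, each drawn with a double bond, and its two ring neighbours are C6 and C3. Each of those two carbons bears two hydrogens. C8 and C5 bear one hydrogen each and share one ring double bond. C2 and C1 share the other, with bromine on C2 and one hydrogen on C1. The right side is two molecules. One is sulfur dioxide, S7 with its two oxygens and no carbon partner. The other is the brominated triene, an open chain of six carbons running C6, C8, C5, C2, C1, C3, and each end of it is a methylene end. C8-C5 drops to a single bond, and C2-C1 drops to a single bond. C6-C8 rises to a double bond, C5-C2 rises to a double bond, and C1-C3 rises to a double bond.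

The two levels differ in how the energy is computed, not in the structures: the geometries are those of B3LYP-D3(BJ)/def2-SVP; each reaction energy is taken between the separate, relaxed molecules of the two sides; all energies are electronic energies in the gas phase. From B3LYP-D3(BJ)/def2-SVP to B3LYP-D3(BJ)/def2-TZVP this step's reaction energy goes from 11.3 kcal/mol to 15.0 kcal/mol: a shift of +3.7 kcal/mol. Within the class, over 137 counted steps, the same change of level shifts the reaction energy by +3.2 kcal/mol in the median, by +1.7 kcal/mol to +3.9 kcal/mol in eight of ten; this step, one of those counted, lies inside that span. For a further step of this class, the reaction energy at B3LYP-D3(BJ)/def2-TZVP is estimated as the one at B3LYP-D3(BJ)/def2-SVP plus 3.2 kcal/mol, give or take 1.5 kcal/mol, that span's farthest reach from its median; what the margin covers is the shift's spread among the counted steps, not the error of either level. On this step: 11.3 kcal/mol plus 3.2 kcal/mol gives 14.5 kcal/mol; the value computed at B3LYP-D3(BJ)/def2-TZVP is 15.0 kcal/mol; the difference, 0.5 kcal/mol, is inside the margin.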